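In `C[SiH:9](C)[CH2:2]/[CH:1]=[CH:4]/c1ccc(F)cc1>>C[SiH:9](C)[C@@H:4](c1ccc(F)cc1)[CH:1]=[CH2:2]`, the bond to be made is Si9-C4 and the bond to be broken is Si9-C2. The step drawn here, read from left to right, is a 1,3-silyl shift of an allylsilane.

The reactant is an open-chain molecule built on a three-carbon chain, with silicon at one end and an aromatic ring at the other. Si9 bears two methyl groups and one hydrogen, and its fourth bond goes to C2, a methylene carbon. C2 is joined to C1 by a single bond, and C1 is joined to C4 by a double bond. That double bond is drawn trans: the methylene carbon C2 and the ring stand on opposite sides of it. C1 carries one hydrogen. C4 carries one hydrogen and a para-fluorophenyl group, whose fluorine stands on the ring carbon opposite the point of attachment. The reactant as drawn has no stereocentre.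

In the same step, C2-C1 rises to a double bond and C1-C4 drops to a single bond. The two methyl groups and the hydrogen on silicon take no part in these bond changes, and neither do the ring and its fluorine. Reactant and product are isomers.

What is new in the product is the silicon-carbon bond at C4 and a terminal double bond between C1 and C2. C4 now bears silicon, the para-fluorophenyl group, one hydrogen and C1, which makes it a stereocentre, and the product is drawn as one enantiomer with a defined configuration at that carbon.

Both barriers count from the reactant at its lowest located minimum, at B3LYP-D3(BJ)/def2-SVP in the gas phase, with geometries and harmonic frequencies of that level; in this class one molecule passes through the saddle point. The energy that vibrations keep at absolute zero, the zero-point energy, differs between starting point and saddle point: that difference is added. The barrier goes from 48.6 kcal/mol in electronic energy to 47.4 kcal/mol with zero-point energy: by -1.2 kcal/mol. 145 reactions counted for the class: a median correction of -1.1 kcal/mol, four in five between -1.3 kcal/mol and -0.9 kcal/mol. For a further reaction of the class: its electronic barrier less 1.1 kcal/mol, margin 0.2 kcal/mol: enough in at least four of five counted reactions. What the median correction gives here, 47.5 kcal/mol, misses the computed 47.4 kcal/mol by 0.1 kcal/mol: inside the margin.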